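Student: What does the barrier of this step come to in two kinds of calculation, and what should I allow for on a next step of its class?

Tutor: Here is the step as drawn: `CC[C:4](=O)[O:8]/[C:6](C)=[CH:5]\[C:2](C(F)(F)F)=[O:7]>>CC[C:4](=O)[O:7]/[C:2](C(F)(F)F)=[CH:5]\[C:6](C)=[O:8]`. As drawn, from left to right, this step is a 1,5-shift of an acyl group between the two oxygens of an enol ester of a 1,3-dicarbonyl compound.

Start with the groups around the reacting atoms. C4 is the carbonyl carbon of a propanoyl group: it carries an ethyl group and a doubly bonded oxygen, and its single bond runs to O8. O8 sits on C6, and C6 also bears a methyl group and a double bond to C5. C5 carries one hydrogen, and its other neighbour is C2. C2 bears the trifluoromethyl group and a double bond to O7, the ketone oxygen. As drawn, O8 and C2 stand on the same side of the C5-C6 double bond. The ester oxygen O8 and the ketone oxygen O7 are therefore the two ends of a chain that runs through C6, C5 and C2.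

Now the changes. O7-C4 forms and O8-C4 breaks, one bond each, and the propanoyl group passes from O8 to O7 with its ethyl group and its doubly bonded oxygen intact. Along the chain, C2-C5 rises to a double bond and C6-O8 rises to a double bond, while O7-C2 drops to a single bond and C5-C6 drops to a single bond. In the product, O7 is the ester oxygen on C2, which keeps its trifluoromethyl group, and C6, with its methyl group, is a ketone carbon.

Electronic energies in the gas phase, barriers from the reactant at its lowest located minimum; both levels on geometries from B3LYP-D3(BJ)/def2-SVP. This step's barrier reads 13.4 kcal/mol at B3LYP-D3(BJ)/def2-SVP and 15.6 kcal/mol at ωB97M-V/def2-TZVP, a move by +2.2 kcal/mol. The class's own record, 160 steps computed alike: a median move of +1.8 kcal/mol, eight of ten from +1.0 kcal/mol to +2.9 kcal/mol: this step lies inside that span. A next step of this class computed alike: its barrier at B3LYP-D3(BJ)/def2-SVP plus the class's median, give or take 1.1 kcal/mol, is what to expect at ωB97M-V/def2-TZVP: it held in eight of ten or more of these steps. For this step too the sum came within the allowance: 15.2 kcal/mol, 0.4 kcal/mol from its barrier at ωB97M-V/def2-TZVP.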